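Notes to self on the cycloaddition `C/[N+:9]([CH2-:7])=[CH:1]\C#N.CO[C:3](C)=[CH2:4]>>CO[C@@:3]1(C)[CH2:7][N:9](C)[C@@H:1](C#N)[CH2:4]1`, starting from the drawing. The ylide `[CH2-:7]/[N+:9](C)=[CH:1]/C#N` has a methylene end, C7, drawn with the negative charge, and next to it N9, drawn with the positive charge and carrying a methyl group. On the other side of N9 sits C1, which bears one hydrogen and the cyano group. The alkene `[CH2:4]=[C:3](C)OC` has a plain methylene end, C4, and a carbon C3 that carries both a methyl group and a methoxy group.

Reading the product `CO[C@:3]1(C)[CH2:4][C@H:1](C#N)[N:9](C)[CH2:7]1` against these: C1-C4 forms and C7-C3 forms, so a five-membered ring closes, made of C1, N9, C7, C3 and C4. The cyano carbon is joined to the unsubstituted end of the alkene, and the methylene end of the ylide to the carbon with the methoxy group. C4-C3 drops to a single bond, and so does C1-N9. C3 and C1 become stereocentres in the product, and the saddle point located for this pairing is the exo one. Endo and exo go by the alkene's methyl group here, and not by its ether group.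

All structures, meaning the saddle point and the minima on both sides, were optimised once, and every other level is a single point on them. Convention for everything below: the level is B3LYP-D3(BJ)/def2-SVP in the gas phase and the energies are given in electronic energy, unless something else is named; a barrier is counted from the separated molecules.

Questions I want answered. How high is the barrier at the geometry's own level? How far does the number differ when those same structures are re-evaluated at the other three levels? What does each give for the reaction energy?

Own level to start with: the saddle point stands at a barrier of 6.6 kcal/mol in electronic energy above the separated molecules at B3LYP-D3(BJ)/def2-SVP in the gas phase. For ring closure the calculation gives a -50.3 kcal/mol reaction energy in electronic energy between the separate, relaxed molecules of the two sides at B3LYP-D3(BJ)/def2-SVP in the gas phase.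

Next level by name, with the triple-zeta basis. Here I get a barrier of 9.0 kcal/mol in electronic energy above the separated molecules at PBE0-D3(BJ)/def2-TZVP//B3LYP-D3(BJ)/def2-SVP in the gas phase. As a shift, set against B3LYP-D3(BJ)/def2-SVP, PBE0-D3(BJ)/def2-TZVP//B3LYP-D3(BJ)/def2-SVP raises the barrier, counted from the separated molecules, by 2.4 kcal/mol, both in electronic energy in the gas phase. The energy of the reaction comes out as a -54.8 kcal/mol reaction energy in electronic energy between the separate, relaxed molecules of the two sides at PBE0-D3(BJ)/def2-TZVP//B3LYP-D3(BJ)/def2-SVP in the gas phase.

Then the range-separated level, taken with the same basis set as the geometry. The single points yield a barrier of 8.5 kcal/mol in electronic energy above the separated molecules at ωB97X-D/def2-SVP//B3LYP-D3(BJ)/def2-SVP in the gas phase. Against the starting number, set against B3LYP-D3(BJ)/def2-SVP, ωB97X-D/def2-SVP//B3LYP-D3(BJ)/def2-SVP raises the barrier, counted from the separated molecules, by 1.9 kcal/mol, both in electronic energy in the gas phase. Product side: a -61.0 kcal/mol reaction energy in electronic energy between the separate, relaxed molecules of the two sides at ωB97X-D/def2-SVP//B3LYP-D3(BJ)/def2-SVP in the gas phase.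

Finally the same name with the Pople-type basis. The computed value is a barrier of 10.1 kcal/mol in electronic energy above the separated molecules at ωB97X-D/6-311+G(d,p)//B3LYP-D3(BJ)/def2-SVP in the gas phase. Product side at this last level: a -58.5 kcal/mol reaction energy in electronic energy between the separate, relaxed molecules of the two sides at ωB97X-D/6-311+G(d,p)//B3LYP-D3(BJ)/def2-SVP in the gas phase. And the shift to write in the margin: set against B3LYP-D3(BJ)/def2-SVP, ωB97X-D/6-311+G(d,p)//B3LYP-D3(BJ)/def2-SVP raises the barrier, counted from the separated molecules, by 3.5 kcal/mol, both in electronic energy in the gas phase.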